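Exam question: starting from the structures in `CC(C)/[CH:5]=[S+:6]/[O-:7].COC[CH:9]=[CH2:3]>>COC[C@H:9]1[O:7][S:6][C@H:5](C(C)C)[CH2:3]1`, trace this step along its path and state where its transition state lies and how high it stands.

The answer begins with the drawing. In `CC(C)/[CH:5]=[S+:6]/[O-:7]`, C5 carries one hydrogen and an isopropyl group and is joined by a double bond to S6. S6 carries the formal positive charge and is bonded to O7, which carries the formal negative charge. In `COC[CH:9]=[CH2:3]`, C3 is a methylene end, while C9 carries one hydrogen and the methoxymethyl group, whose ether oxygen stands one carbon away from C9. The double bond of this partner joins C3 to C9. In `COC[C@H:9]1[O:7][S:6][C@H:5](C(C)C)[CH2:3]1`, the atoms O7, S6, C5, C3 and C9 make up a ring of five atoms, with the isopropyl group on C5 and the methoxymethyl group on C9. Both C5 and C9 are drawn there as stereocentres, and the drawn ring carries no formal charges. Two bonds form, C5-C3 and O7-C9. C5-S6 drops to a single bond, and C3-C9 drops to a single bond.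

As drawn, from left to right, this step is a 1,3-dipolar cycloaddition of a sulfine (a thiocarbonyl oxide) to an alkene. This sulfine has two forms, and this step starts from the one with the larger group on carbon across from the oxygen; its barrier and reaction energy count from that form alone.

The transition state is the exo one, the reference group being the methoxymethyl group, and its reacting atoms form a ring of five atoms. Two conventions apply from here on. What follows is electronic energy at B3LYP-D3(BJ)/def2-SVP in the gas phase, with each barrier counted from the complex of the two partners, wherever nothing else is named. The bond orders are of Wiberg's kind, in the IAO basis and the charges are IAO charges. The path has a single stage.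

Along the path from the reactant end, watch C5 with C3 and O7 with C9: once 2% of the stretch of the path in which the bonds change lies behind, the electronic energy at B3LYP-D3(BJ)/def2-SVP in the gas phase has come to 6.5 kcal/mol above the complex of the two partners; C5-C3 measures 2.67 Å (bond order 0.06), O7-C9 measures 2.69 Å (0.05).

Where does the transition state lie? 46% of the stretch of the path in which the bonds change lies before the transition state.

How far have the two forming bonds changed at that point? At the transition state the two forming bonds stand, on average, at 37% of their change in bond order; under 40% counts as early and over 60% as late, so it is early; the per cent of the stretch measures something else, the place on the way.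

How high does the transition state stand? The calculation finds a barrier of 15.9 kcal/mol at B3LYP-D3(BJ)/def2-SVP in the gas phase, in electronic energy, above the complex of the two partners. Beside it stands a barrier of 23.4 kcal/mol at ωB97M-V/def2-TZVP//B3LYP-D3(BJ)/def2-SVP in the gas phase, in electronic energy, above the complex of the two partners.

Look again at C5 with C3 and O7 with C9: once 98% of the stretch of the path in which the bonds change lies behind, the electronic energy at B3LYP-D3(BJ)/def2-SVP in the gas phase has come to 22.2 kcal/mol below the complex of the two partners; C5-C3 measures 1.56 Å (bond order 0.98), O7-C9 measures 1.64 Å (0.85).

From the point at 98% of that stretch the energy has 14.3 kcal/mol yet to fall to the minimum at the product end of the path. In the calculation the step has a -36.5 kcal/mol reaction energy at B3LYP-D3(BJ)/def2-SVP in the gas phase, in electronic energy, between the minima at the two ends of the path. A basis as small as def2-SVP describes oxidised sulfur poorly. With the geometries unchanged, a better level, ωB97M-V/def2-TZVP, gives this step a reaction energy of -31.3 kcal/mol.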